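Start at the left of the drawing, `C[C@:5]1(c2ccccc2F)[CH2:9][C:4](=O)[O:8]1`: C5 carries a methyl group and a phenyl ring with fluorine on the carbon next to the point of attachment, C9 is a methylene group with two hydrogens, and C4 is a carbonyl carbon. The whole step as drawn is `C[C@:5]1(c2ccccc2F)[CH2:9][C:4](=O)[O:8]1>>C[C:5](c1ccccc1F)=[CH2:9].O=[C:4]=[O:8]`. The step drawn here, read from left to right, is a loss of carbon dioxide from a beta-lactone ([2+2] cycloreversion to an alkene). The four-membered ring of the reactant runs C5, C9, C4, O8 and back to C5, with O8 as the ring oxygen between the carbonyl carbon and C5. C5 bears no hydrogen and is a stereocentre as drawn. Two ring bonds break, C9-C4 and C5-O8, and these two bonds lie on opposite sides of the ring, with no atom in common. C9-C5 rises to a double bond, giving the alkene `[CH2:9]=[C:5](C)c1ccccc1F`, with C9 as its methylene end. In the alkene, C5 has three neighbours and is no stereocentre. O8-C4 rises to a double bond, and C4 leaves with O8 and its carbonyl oxygen as `O=C=O`. Nothing was optimised in a solvent model: the gas-phase geometries are kept, and the energy in such a model is computed on them as they are; barriers are heights above the reactant at its lowest located minimum; barriers are told in electronic energy, at B3LYP-D3(BJ)/def2-SVP. This step's barrier stands at 33.1 kcal/mol in the gas phase and at 26.2 kcal/mol in a conductor-like polarizable continuum model of acetonitrile, a shift of -6.9 kcal/mol with the change of medium. Across the 172 steps counted in this class, the same change of medium shifts the barrier by -4.1 kcal/mol in the median, and by -6.8 kcal/mol to -0.6 kcal/mol in eight of ten; this step belongs to those counted and lies below that span. With a further step of the class in view, to get the barrier in the conductor-like model of acetonitrile, take 4.1 kcal/mol off the one in the gas phase, the margin being 3.5 kcal/mol, the span's greatest distance from the median; the margin is on the shift alone, not on how true the continuum model is; at 3.5 kcal/mol the margin is over half of the median's 4.1 kcal/mol: the rule says which way the barrier shifts rather than how far. On the present step 33.1 kcal/mol less 4.1 kcal/mol comes out at 29.0 kcal/mol, beside 26.2 kcal/mol computed in the conductor-like model of acetonitrile, and that leaves 2.8 kcal/mol, inside the margin; without the 4.1 kcal/mol of the rule the gap is 6.9 kcal/mol; a step past the span's end nearer the median may still be inside the margin, which goes by the longer side.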